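`C[C:4]1=[N:1][C:8](C)=[C:5](C)C1`

Both reactants are five-membered rings holding one nitrogen, N1, and one ring methylene group. In the methyl member the reactant is `C[C:4]1=[N:1][C:8](C)=[C:5](C)C1`, and in the amino member it is `C[C:4]1=[N:1][C:8](N)=[C:5](C)C1`. C4 carries a methyl group and is drawn with a double bond to N1. C5 carries a methyl group too and is drawn with a double bond to C8. C8 sits between N1 and C5, and it bears the one group that differs in this pair: a methyl group or an amino group.

The products are `C[C:4]12C[C:5]1(C)[C:8](C)=[N:1]2` and `C[C:4]12C[C:5]1(C)[C:8](N)=[N:1]2`. Set beside the reactants, they show what has to change. C4-C5 forms and closes a three-membered ring with the methylene carbon. C8-C5 drops to a single bond, C8-N1 rises to a double bond, and C4-N1 drops to a single bond. The varied group stands on an atom that takes part in two of the shifting bonds and is bonded directly to C5, one terminus of the new bond.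

The forecaster pictured the closure as an attack of C5 on the imine carbon C4. It reasoned that an amino lone pair on C8 should push electron density onto C5, and that a methyl group would do little of that kind. The forecaster argued that the same lone pair could spread over C8 and N1 at the saddle point and, probably mistakenly, that it should steady the charge building up on N1 (a donor would instead add to that negative charge). It expected the amino product to gain from this arrangement as well, so the saddle point should share in the gain. The forecaster concluded that the amino barrier should be the lower one by a clear gap, in the mistaken belief that the donor would act on both termini of the new bond; the lone pair pushes density onto C5, but not onto C4.

A word on conventions comes ahead of the energies: the level is B3LYP-D3/TZVP in the gas phase and the energies are given in electronic energy, unless something else is named; a barrier is counted from the reactant as the data set optimised it on its own. The energies are the RGD1 data set's own, at B3LYP-D3/TZVP; the set assigned each saddle point to its reaction with a trained classifier and reports no path followed from any of them at a DFT level; bond orders and charges are ours, at B3LYP-D3(BJ)/def2-SVP on the data set's geometries.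

On the two barriers: the blind forecast that the amino member would have the lower barrier holds: the barrier in electronic energy at B3LYP-D3/TZVP in the gas phase (above the reactant as the data set optimised it on its own) for the methyl member, 70.7 kcal/mol, is higher than that for the amino member, 62.0 kcal/mol. The calculation gives the difference directly: the barrier in electronic energy at B3LYP-D3/TZVP in the gas phase (above the reactant as the data set optimised it on its own) of the amino member lies 8.7 kcal/mol below that of the methyl member. On the size of the gap: the blind forecast of 5.0 kcal/mol for the gap by which the amino member would lie below the other, both barriers taken in electronic energy at B3LYP-D3/TZVP in the gas phase (above the reactant as the data set optimised it on its own), came out 3.7 kcal/mol too small.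

Next comes the product side, where the calculation finds that the reaction energy in electronic energy at B3LYP-D3/TZVP in the gas phase (between the molecules of the two sides, each as the data set optimised it on its own) for the methyl member, 46.9 kcal/mol, is higher than that for the amino member, 41.1 kcal/mol.

Now the two saddle points, beginning with the length of the new bond. The calculation finds that C4-C5 at the transition state of the methyl member, 1.98 Å, and that bond at the transition state of the amino member, 1.98 Å, are about the same.

A length is one way to look at a bond, and its bond order is another; the bond orders are of Wiberg's kind, in the IAO basis, at B3LYP-D3(BJ)/def2-SVP on the data set's geometries. By this count, the share of its change in bond order that C4-C5 has made at the transition state of the methyl member, 31%, is smaller than that at the transition state of the amino member, 48%. On the position of each saddle point, the transition state of the methyl member is early, and the transition state of the amino member is central.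

How does the share of change in C4-C5 go with the barrier in this pair?

In this pair the lower barrier in electronic energy at B3LYP-D3/TZVP in the gas phase goes with the larger share of its change in bond order that C4-C5 has made at the transition state.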